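`C/[CH:6]=[CH:5]/Br.N#Cc1ccc([C:8](=[O:2])[O:1][OH:10])cc1`

Let us start with what stands on the board. The alkene carbon C5 carries a bromine, its neighbour C6 carries a methyl group, and each of the two also bears one hydrogen. In the peracid, O10 bears H10 and is bonded to O1; O1 sits on the carbonyl carbon C8, which also bears O2 and a benzene ring with a cyano group para to it. The step on the board is `C/[CH:6]=[CH:5]/Br.N#Cc1ccc([C:8](=[O:2])[O:1][OH:10])cc1>>C[C@H:6]1[C@H:5](Br)[O:10]1.N#Cc1ccc([C:8]([OH:2])=[O:1])cc1`.

As drawn, from left to right, this step is an epoxidation of an alkene by a peracid (the Prilezhaev reaction).

Reading across the arrow, C6-O10 forms, C5-O10 forms and H10-O2 forms, while O10-H10 breaks and O10-O1 breaks. C6-C5 drops to a single bond, C8-O2 drops to a single bond, and O1-C8 rises to a double bond, so the carboxylic acid leaves with O1 as its carbonyl oxygen.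

The step passes through a saddle point. How high does it stand? And when we quote that height, which kind of energy do we mean, and from which zero do we count?

We fix a convention now: the level is ωB97M-V/def2-TZVP//B3LYP-D3(BJ)/def2-SVP in the gas phase and the energies are given in electronic energy, unless something else is named; a barrier is counted from the separated molecules. For the step on the board the calculation finds a 23.8 kcal/mol barrier above the separated molecules, in electronic energy at ωB97M-V/def2-TZVP//B3LYP-D3(BJ)/def2-SVP in the gas phase.

Now we walk through the kinds of energy, beginning from that bare electronic number. Zero-point energy comes next, and there we have a 23.7 kcal/mol barrier above the separated molecules, in electronic energy with zero-point energy at ωB97M-V/def2-TZVP//B3LYP-D3(BJ)/def2-SVP in the gas phase. Enthalpy is the following stop, with a 23.6 kcal/mol barrier above the separated molecules, in enthalpy at ωB97M-V/def2-TZVP//B3LYP-D3(BJ)/def2-SVP in the gas phase. Then we reach free energy and write down a 35.0 kcal/mol barrier above the separated molecules, in free energy (harmonic, 1 atm) at ωB97M-V/def2-TZVP//B3LYP-D3(BJ)/def2-SVP in the gas phase. Then come the low modes, where the same saddle point has a 36.7 kcal/mol barrier above the separated molecules, in free energy (low modes after Grimme, 1 atm) at ωB97M-V/def2-TZVP//B3LYP-D3(BJ)/def2-SVP in the gas phase.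

The standard state of a free energy for a dissolved substance is the fixed reference concentration to which every species in that free energy is referred. On that footing we have a 33.1 kcal/mol barrier above the separated molecules, in free energy (harmonic, 1 M) at ωB97M-V/def2-TZVP//B3LYP-D3(BJ)/def2-SVP in the gas phase. The low-mode treatment on the same footing carries a 34.8 kcal/mol barrier above the separated molecules, in free energy (low modes after Grimme, 1 M) at ωB97M-V/def2-TZVP//B3LYP-D3(BJ)/def2-SVP in the gas phase.

From where do we count? Counted from the complex of the two partners the barrier in electronic energy at B3LYP-D3(BJ)/def2-SVP in the gas phase is 6.5 kcal/mol higher than counted from the separated molecules. One caution: in a basis of this size each partner borrows the other's basis functions once the two are close, which lowers the complex and the transition state by a few kcal/mol against the separated molecules (basis-set superposition). The calculation places the saddle point at a 28.1 kcal/mol barrier above the complex of the two partners, in electronic energy at ωB97M-V/def2-TZVP//B3LYP-D3(BJ)/def2-SVP in the gas phase. The same zero carries a 28.6 kcal/mol barrier above the complex of the two partners, in free energy (low modes after Grimme, 1 atm) at ωB97M-V/def2-TZVP//B3LYP-D3(BJ)/def2-SVP in the gas phase.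

Where does the step lead? The step has a reaction energy between the minima at the two ends of the path, in electronic energy at B3LYP-D3(BJ)/def2-SVP in the gas phase that comes to -56.6 kcal/mol. The step also has a reaction energy between the minima at the two ends of the path, in electronic energy at ωB97M-V/def2-TZVP//B3LYP-D3(BJ)/def2-SVP in the gas phase that comes to -56.7 kcal/mol.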